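Which bonds change in the step `CCOC(=O)[N-:1]/[N+:2](C)=[N:9]/C.CC(=O)[C:8]#[CH:3]>>CCOC(=O)[N:1]1[N:2](C)[N:9](C)[CH:3]=[C:8]1C(C)=O`, and how high is its barrier?

N9-C3 and N1-C8 have to be made, N9-N2 drops to a single bond, and C3-C8, a triple bond in the alkyne, ends as a double bond; no bond breaks as drawn. As drawn, from left to right, this step is a 1,3-dipolar cycloaddition of an azimine to an alkyne.

The azimine, `CCOC(=O)[N-:1]/[N+:2](C)=[N:9]/C`, is a chain of three nitrogen atoms, N1, N2 and N9. N1, at one end of the chain, carries the ethoxycarbonyl group and the formal negative charge. N2, in the middle, carries a methyl group and the formal positive charge, and a double bond joins it to N9. N9, at the other end, carries the second methyl group. The alkyne, `CC(=O)[C:8]#[CH:3]`, is a terminal one: C3 carries a hydrogen atom and C8 carries the acetyl group, whose carbonyl carbon stays outside the reacting atoms.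

The two ends of the nitrogen chain are the atoms that bind to the alkyne. N9, the end with the methyl group, bonds to C3, the alkyne carbon with the hydrogen atom. N1, the end with the ethoxycarbonyl group, bonds to C8, the alkyne carbon with the acetyl group.

The product, `CCOC(=O)[N:1]1[N:2](C)[N:9](C)[CH:3]=[C:8]1C(C)=O`, holds a new five-membered ring of N1, N2, N9, C3 and C8, with no formal charges left. The one double bond of the ring lies between C3 and C8. In the ring, N1 bears the ethoxycarbonyl group, N2 and N9 bear one methyl group each, C3 bears its hydrogen atom and C8 bears the acetyl group.

On geometries from B3LYP-D3(BJ)/def2-SVP throughout: electronic energies in the gas phase, with barriers from the complex of the two partners. The two molecules first bind to a complex that lies 12.7 kcal/mol below them at B3LYP-D3(BJ)/def2-SVP; the saddle point lies above that complex and 1.2 kcal/mol below the separated molecules: hence the barriers here count from the complex. The depth of the complex is no sharp number here: in a double-zeta basis close partners borrow each other's basis functions, and that lowers both the complex and the transition state by a few kcal/mol against the separated molecules. +2.5 kcal/mol: by so much this step's barrier moves from B3LYP-D3(BJ)/def2-SVP, 11.5 kcal/mol, to B3LYP-D3(BJ)/def2-TZVP, 14.0 kcal/mol. In its class, 304 steps computed alike, the same change comes to +2.2 kcal/mol in the median and to between +1.6 kcal/mol and +2.8 kcal/mol in eight of ten: this step lies inside that span. A next step of this class computed alike: its barrier at B3LYP-D3(BJ)/def2-SVP plus the class's median, give or take 0.6 kcal/mol, is what to expect at B3LYP-D3(BJ)/def2-TZVP: it held in eight of ten or more of these steps. For this step the sum is 13.7 kcal/mol and the barrier at B3LYP-D3(BJ)/def2-TZVP 14.0 kcal/mol: 0.3 kcal/mol apart, within the allowance; taken as it is, the barrier at B3LYP-D3(BJ)/def2-SVP misses that at B3LYP-D3(BJ)/def2-TZVP by 2.5 kcal/mol; this step is one of the 304 steps counted.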